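The question: when `C/N=[N+](\C)[N-]C(=O)C(F)(F)F` adds across the triple bond of `C#Cc1ccco1`, what barrier does each of the two possible orientations have, and how do their transition states compare?

Start with the groups on the reacting atoms. In `C/[N:8]=[N+:1](\C)[N-:6]C(=O)C(F)(F)F` the chain runs through three nitrogens, and each of them bears a substituent: N8 has a methyl group and a double bond to N1, N1 has a methyl group and the formal positive charge, and N6 has the formal negative charge and the trifluoroacetyl group. In `c1coc([C:4]#[CH:9])c1` the two alkyne carbons differ in what they bear: C4 is joined to the furyl ring, and C9 has one hydrogen. The central N1 gains no new bond. Each end of the chain can bond to either alkyne carbon, so two products can be drawn.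

Path 1 is drawn as `C/[N:8]=[N+:1](\C)[N-:6]C(=O)C(F)(F)F.c1coc([C:4]#[CH:9])c1>>C[N:8]1[N:1](C)[N:6](C(=O)C(F)(F)F)[C:4](c2ccco2)=[CH:9]1`. Here N8-C9 forms and N6-C4 forms: the methyl-bearing end meets the hydrogen-bearing carbon, and the acylated end meets the furyl-bearing carbon. Path 2 is drawn as `C/[N:8]=[N+:1](\C)[N-:6]C(=O)C(F)(F)F.c1coc([C:4]#[CH:9])c1>>C[N:8]1[N:1](C)[N:6](C(=O)C(F)(F)F)[CH:9]=[C:4]1c1ccco1`. Here N8-C4 forms and N6-C9 forms: the acylated end meets the hydrogen-bearing carbon, and the methyl-bearing end meets the furyl-bearing carbon. Each product holds a ring of five atoms, made up of N8, N1, N6, C4 and C9. In both drawings N8-N1 drops to a single bond, and the carbon-carbon triple bond of the alkyne appears as a double bond.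

The forecaster reasoned that C4 would best carry the cationic character of a forming bond, with help from the furyl ring. The forecaster reasoned that the nucleophilic N6 should therefore bond to the terminal C9 first, a mistaken inference, since a nucleophile bonding to C9 would leave anionic, not cationic, character on C4. In the forecaster's picture, C4 would then close onto N8 later. The forecaster argued that the large trifluoroacetyl group on N6 would crowd the forming bond beside the furyl ring on path 1. On path 2 that group would meet the bare terminal carbon, and the small methyl group would sit next to the furyl ring. The forecaster expected that path 2 would have the lower barrier.

The level is ωB97M-V/def2-TZVP//B3LYP-D3(BJ)/def2-SVP in the gas phase, the energies are given in electronic energy and a barrier is counted from the separated molecules, unless something else is named. On the two barriers: the blind forecast that path 2 would have the lower barrier does not hold: the barrier in electronic energy above the separated molecules at ωB97M-V/def2-TZVP//B3LYP-D3(BJ)/def2-SVP in the gas phase on path 1, 12.4 kcal/mol, and that on path 2, 11.5 kcal/mol, are about the same. As a single gap, the barrier in electronic energy above the separated molecules at ωB97M-V/def2-TZVP//B3LYP-D3(BJ)/def2-SVP in the gas phase of path 2 and that of path 1 lie 0.9 kcal/mol apart, which counts as about the same. Path 2 and path 1 lie too close to name a winner.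

Both transition states have the reacting atoms in a ring of five atoms. How far have the new bonds come at each of them? Bond orders are Wiberg bond orders in the IAO basis, at B3LYP-D3(BJ)/def2-SVP. N8-C9 stands at 35% of its change in bond order at the transition state of path 1, and N6-C4 stands at 22% of its change in bond order. Path 2 has its own pair of values: N8-C4 stands at 27% of its change in bond order at the transition state of path 2, and N6-C9 stands at 34% of its change in bond order. Set side by side, the mean share of their change in bond order that the two forming bonds have made at the transition state of path 1, 28%, and that at the transition state of path 2, 31%, are about the same. The transition state is early in both paths.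

The balance between the two new bonds is a separate question: the synchronicity at the transition state of path 2, 0.89, is larger than that at the transition state of path 1, 0.77.

The ring closure ends at the two drawn products, and here the reaction energy in electronic energy between the separate, relaxed molecules of the two sides at ωB97M-V/def2-TZVP//B3LYP-D3(BJ)/def2-SVP in the gas phase on path 1, -62.1 kcal/mol, is higher than that on path 2, -63.3 kcal/mol. A second pair of barriers completes the answer: the barrier in electronic energy above the separated molecules at B3LYP-D3(BJ)/def2-SVP in the gas phase on path 1, 5.0 kcal/mol, and that on path 2, 5.3 kcal/mol, are about the same.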